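Reading the groups off the drawn ring `C[C:8]1(C)[CH:5]=[CH:4][C:2](Oc2ccccc2)=[CH:7][S:3]1`: C8 carries two methyl groups and sits right next to S3, while C2 carries a phenoxy group, bound through its oxygen, with C7 between it and S3. The open-chain side is `C[C:8](C)=[CH:5]/[CH:4]=[C:2](/Oc1ccccc1)[CH:7]=[S:3]`.

The step drawn here, read from left to right, is a six-electron ring opening of a 2H-thiopyran, in which the bond from sulfur to the saturated ring carbon breaks, to an open-chain thiocarbonyl compound with a cis middle double bond.

The reactant is a six-membered ring with one sulfur atom in it and two double bonds. Those two are C5-C4 and C2-C7, joined by the single bond C4-C2. S3 has two neighbours in the ring, C7 and C8. C8 has four neighbours and bears no hydrogen, whereas C5, C4 and C7 bear one hydrogen each. S3-C8 breaks, and that is the one sigma bond gone on the product side. No new sigma bond appears between atoms that were unbonded in the ring. What is new on the product side is a different placing of the double bonds. S3-C7 rises to a double bond, and this gives the thiocarbonyl end of the chain, where S3 has C7 as its one neighbour. C8-C5 rises to a double bond at the far end, and C8 now has three neighbours, its two methyl groups and C5. C4-C2 rises to a double bond in the middle of the chain, and the phenoxy group stands on that bond, at C2. C5-C4 drops to a single bond. C2-C7 drops to a single bond as well. The product has three double bonds along its chain of six atoms.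

The energies are electronic, in the gas phase; both levels are run on one set of geometries, from B3LYP-D3(BJ)/def2-SVP; by reaction energy is meant the difference between the reactant and the product, each at its lowest located minimum.

From B3LYP-D3(BJ)/def2-SVP to ωB97M-V/def2-TZVP this step's reaction energy goes from 11.8 kcal/mol to 19.3 kcal/mol; the shift is +7.5 kcal/mol.

In this class, with 290 steps counted, the median shift is +5.6 kcal/mol, with eight of ten between +3.8 kcal/mol and +7.0 kcal/mol; this step is among those counted and lies over that span.

Given a further step of the class, the reaction energy at ωB97M-V/def2-TZVP is estimated as the one at B3LYP-D3(BJ)/def2-SVP plus 5.6 kcal/mol, give or take 1.8 kcal/mol, as far as that span reaches from the median; that margin is on the change of level alone.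

Applied to this step, the rule turns 11.8 kcal/mol into 17.4 kcal/mol (plus 5.6 kcal/mol), against 19.3 kcal/mol at ωB97M-V/def2-TZVP, 1.9 kcal/mol away, outside the margin.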